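Start with the bonds in `CC(C)/[CH:4]=[S+:7]/[O-:9].C[C:6](c1ncco1)=[CH2:3]>>CC(C)[C@H:4]1[S:7][O:9][CH2:3][C@:6]1(C)c1ncco1`: C4-C6 and O9-C3 are the two to make, and the bonds to give up are the double bonds C4-S7 and C6-C3, each of which drops to a single bond. The step drawn here, read from left to right, is a 1,3-dipolar cycloaddition of a sulfine (a thiocarbonyl oxide) to an alkene. This sulfine has two forms, and this step starts from the one with the larger group on carbon across from the oxygen; its barrier and reaction energy count from that form alone. In the sulfine `CC(C)/[CH:4]=[S+:7]/[O-:9]`, C4 bears one hydrogen and an isopropyl group, S7 carries the formal positive charge and O9 the formal negative one. The alkene `[CH2:3]=[C:6](C)c1ncco1` has a methylene end at C3. Its other alkene carbon, C6, bears a methyl group and a five-membered oxazole ring, joined through the ring carbon that lies between nitrogen and oxygen. The product `CC(C)[C@H:4]1[S:7][O:9][CH2:3][C@:6]1(C)c1ncco1` contains a five-membered ring that runs C4, S7, O9, C3, C6, with S7 and O9 formally neutral and with C4 and C6 as stereocentres. The transition state is endo, with methyl as the reference group. The geometries are those optimised in the gas phase, and a solvent model enters by single-point energies on them; one level serves throughout, B3LYP-D3(BJ)/def2-SVP, and the energies are electronic; barriers are heights above the separated molecules. The barrier of this step is 7.4 kcal/mol in the gas phase, 10.8 kcal/mol in a conductor-like polarizable continuum model of acetonitrile: a change of +3.4 kcal/mol. Looking at all 492 counted steps of this class, a median shift of +2.5 kcal/mol is found, and a span of +1.2 kcal/mol to +3.6 kcal/mol for eight of ten; this step is one of the counted; it lies within that span. Where a further step of this class comes in, the estimate of the barrier in the conductor-like model of acetonitrile is the value in the gas phase plus 2.5 kcal/mol; that estimate has a margin of 1.3 kcal/mol, the farthest that the span runs from its median; such a margin leaves the continuum model's own error aside; the margin of this class is larger than half of its median shift (1.3 kcal/mol against 2.5 kcal/mol): in eight of ten counted steps the barrier shifts the same way, by +1.2 kcal/mol at one end and +3.6 kcal/mol at the other. For the step at hand, 7.4 kcal/mol plus 2.5 kcal/mol gives 9.9 kcal/mol; the calculation in the conductor-like model of acetonitrile gives 10.8 kcal/mol, so that 0.9 kcal/mol lies between the two, inside the margin; the barrier in the gas phase, left as it is, lies 3.4 kcal/mol from the value computed in the conductor-like model of acetonitrile. The def2-SVP basis is too small for the bonds of oxidised sulfur. B3LYP-D3(BJ)/def2-SVP puts this step's gas-phase barrier too low: on the same geometries ωB97M-V/def2-TZVP gives 19.6 kcal/mol.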